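`C[C:3]1(C)[CH:9]=[CH:2][CH:8]=[CH:4][S:5]1>>C[C:3](C)=[CH:9]/[CH:2]=[CH:8]\[CH:4]=[S:5]`

`C[C:3]1(C)[S:5][CH:4]=[CH:8][CH:2]=[C:9]1Oc1ccccc1>>C[C:3](C)=[C:9](Oc1ccccc1)/[CH:2]=[CH:8]\[CH:4]=[S:5]`

The pair shown is made of two reactions of a single class: from left to right as drawn, a six-electron ring opening of a 2H-thiopyran, in which the bond from sulfur to the saturated ring carbon breaks, to an open-chain thiocarbonyl compound with a cis middle double bond each time.

Both reactions begin with the same six-membered ring of one sulfur and five carbons, and both end with that ring open. On the left of the hydrogen member and of the phenoxy member, S5 is bonded to C4 and to C3, C3 carries two methyl groups, and the ring double bonds are C9-C2 and C8-C4. On the right stands an open chain that runs from the two methyl groups on C3 through C9, C2, C8 and C4 to S5 at its end. The bonds change in the same way in both members. S5-C3 breaks, and that opens the ring. C3-C9 rises to a double bond, C2-C8 rises to a double bond, and S5-C4 rises to a double bond, which makes the thiocarbonyl end of the chain. C9-C2 drops to a single bond, and so does C8-C4.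

One group is changed from one member to the other. The hydrogen member has a hydrogen on C9, and the phenoxy member has a phenoxy group there, bonded through its oxygen. On each side that group sits on an atom whose bonds change: C9 is one end of both C3-C9 and C9-C2, and it is the neighbour of C3, one end of the bond that breaks.

A difference of 1.0 kcal/mol or less is too close to call; above that, the lower reaction energy is the more negative or less positive one; the structures of reactants and products were optimised once, at B3LYP-D3(BJ)/def2-SVP, and their harmonic frequencies come from that level too; the level B3LYP-D3(BJ)/def2-SVP and the gas phase are common to the four reaction energies; either member's reaction energy is a difference between the reactant and the product, each at its lowest located minimum: right-hand side less left-hand side; in the free energies the temperature is 298.15 K and each molecule is an ideal gas at 1 atm.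

The reaction energies in electronic energy are 10.9 kcal/mol (the hydrogen member) and 13.8 kcal/mol (the phenoxy member): a difference of 2.9 kcal/mol, and the hydrogen member lies lower.

The hydrogen member's reaction energy in free energy amounts to 7.8 kcal/mol, the phenoxy member's to 10.2 kcal/mol: a difference of 2.4 kcal/mol, and the hydrogen member lies lower.

The difference, the phenoxy member's reaction energy less the hydrogen member's, is itself a reaction energy: that of a formal exchange, the phenoxy member's reaction run forwards and the hydrogen member's run backwards.

The hydrogen member's reaction energy shifts by -3.1 kcal/mol between electronic energy and free energy; the phenoxy member's shifts by -3.6 kcal/mol; the difference between the two changes by 0.5 kcal/mol, from +2.9 kcal/mol to +2.4 kcal/mol.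

In this class, where 222 pairs of 205 reactions are counted, 0.3 kcal/mol is the median size of a difference's change, 2.8 kcal/mol that of a reaction energy's shift; in eight pairs out of ten the change is 0.6 kcal/mol or less; 181 pairs can be ranked in electronic energy, and in free energy the ranking is unchanged in 171, reversed in none and lost, as too close, in 10; that count includes this pair.

For a pair of the class that was not counted, take the difference in free energy to be its value in electronic energy: within 0.6 kcal/mol of that value eight times out of ten; in 171 of the 181 ranked pairs the lower member stays the same; one reaction energy alone shifts by 2.8 kcal/mol in the median, at least double the 0.3 kcal/mol of a difference; the 0.6 kcal/mol reflects how the differences scatter, not how accurate the harmonic treatment is.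

In this pair the difference changes by 0.5 kcal/mol, within the rule's 0.6 kcal/mol; in electronic energy as in free energy, the lower reaction energy belongs to the hydrogen member.

How often such an estimate holds was counted on some computed cases of the class; for further cases it may hold less often.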